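`C[Si](C)(C)C(=C\Cl)/[CH:7]=[CH:8]\[CH:6]=[CH:9]/[CH3:1]`

The question is how high the barrier of this step stands and what that figure depends on. In the reactant, the methyl carbon C1 carries the hydrogen H1 and stands at one end of a chain of five carbons. The chain runs through C9, C6 and C8 to C7. C7 is joined to a carbon that bears a trimethylsilyl group and a double bond to a chlorine-bearing carbon. The reaction as drawn is `C[Si](C)(C)C(=C\Cl)/[CH:7]=[CH:8]\[CH:6]=[CH:9]/[CH3:1]>>C[Si](C)(C)/C(=C\Cl)[CH2:7]/[CH:8]=[CH:6]\[CH:9]=[CH2:1]`. In the product, C7 is a saturated carbon carrying the former H1, and C1 is a methylene end. As drawn, from left to right, this step is a [1,5]-sigmatropic hydrogen shift. H1-C1 breaks and H1-C7 forms. C9-C6 and C8-C7 each drop to a single bond, while C1-C9 and C6-C8 each rise to a double bond.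

The forecaster reasoned that C7 would turn tetrahedral and that its conjugation with the silyl-bearing alkene would be lost. It also expected an internal double bond to give way to a terminal methylene. The forecaster concluded that both changes should make the forward step cost energy. The forecaster judged shifts of this type costly in themselves. It expected the transition state to pay part of the lost conjugation, which should place the barrier slightly above the parent case.

For the figures that come next, barriers are counted from the reactant at its lowest located minimum; unless something else is named they are given in electronic energy, in the gas phase, at ωB97M-V/def2-TZVP//B3LYP-D3(BJ)/def2-SVP. The calculation finds a 41.0 kcal/mol barrier in electronic energy above the reactant at its lowest located minimum at ωB97M-V/def2-TZVP//B3LYP-D3(BJ)/def2-SVP in the gas phase. The blind forecast of 39.0 kcal/mol for the barrier in electronic energy above the reactant at its lowest located minimum at ωB97M-V/def2-TZVP//B3LYP-D3(BJ)/def2-SVP in the gas phase lies 2.0 kcal/mol under the calculated value and counts as a hit.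

The kind of energy is the first thing to vary. Next in line is a 38.1 kcal/mol barrier in electronic energy with zero-point energy above the reactant at its lowest located minimum at ωB97M-V/def2-TZVP//B3LYP-D3(BJ)/def2-SVP in the gas phase. The enthalpy of activation is the heat that must go in at constant pressure to bring the reactant to the saddle point, vibrations and thermal motion included. Here that quantity comes out as a 37.3 kcal/mol barrier in enthalpy above the reactant at its lowest located minimum at ωB97M-V/def2-TZVP//B3LYP-D3(BJ)/def2-SVP in the gas phase. The following kind brings a 39.7 kcal/mol barrier in free energy (harmonic, 1 atm) above the reactant at its lowest located minimum at ωB97M-V/def2-TZVP//B3LYP-D3(BJ)/def2-SVP in the gas phase. A different treatment of the low modes yields a 39.3 kcal/mol barrier in free energy (low modes after Grimme, 1 atm) above the reactant at its lowest located minimum at ωB97M-V/def2-TZVP//B3LYP-D3(BJ)/def2-SVP in the gas phase. The standard state comes at the end of this series, with a 39.7 kcal/mol barrier in free energy (harmonic, 1 M) above the reactant at its lowest located minimum at ωB97M-V/def2-TZVP//B3LYP-D3(BJ)/def2-SVP in the gas phase and a 39.3 kcal/mol barrier in free energy (low modes after Grimme, 1 M) above the reactant at its lowest located minimum at ωB97M-V/def2-TZVP//B3LYP-D3(BJ)/def2-SVP in the gas phase.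

The starting point of the count can change as well. A second starting point brings a 39.2 kcal/mol barrier in electronic energy above the minimum at the reactant end of the path at ωB97M-V/def2-TZVP//B3LYP-D3(BJ)/def2-SVP in the gas phase.

That leaves the place where the step leads. The step ends with a 3.3 kcal/mol reaction energy in electronic energy between the minima at the two ends of the path at ωB97M-V/def2-TZVP//B3LYP-D3(BJ)/def2-SVP in the gas phase. A second figure is a 4.9 kcal/mol reaction energy in electronic energy between the minima at the two ends of the path at B3LYP-D3(BJ)/def2-SVP in the gas phase. A third figure is a 2.8 kcal/mol reaction energy in electronic energy between the separate, relaxed molecules of the two sides at ωB97M-V/def2-TZVP//B3LYP-D3(BJ)/def2-SVP in the gas phase. The blind forecast of 6.0 kcal/mol for the reaction energy in electronic energy between the separate, relaxed molecules of the two sides at ωB97M-V/def2-TZVP//B3LYP-D3(BJ)/def2-SVP in the gas phase lies 3.2 kcal/mol over the calculated value.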